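`[RhH:1]<-1(<-[P](C(C)(C)C)(C(C)(C)C)C(C)(C)C)(<-[CH:3](CN(c2c(cccc2Br)Br)C2=NCCN2)=[CH2:2]1)(<-[C-]#[O+])<-[C-:4]#[O+]`

Next to the metal sit a hydride, H1, and a terminal alkene held side-on through C2 and C3, and C3 carries a methylene arm out to a nitrogen that holds a dibromophenyl ring and an imidazoline ring. Here is the step: `[RhH:1]<-1(<-[P](C(C)(C)C)(C(C)(C)C)C(C)(C)C)(<-[CH:3](CN(c2c(cccc2Br)Br)C2=NCCN2)=[CH2:2]1)(<-[C-]#[O+])<-[C-:4]#[O+]>>[Rh:1](<-[P](C(C)(C)C)(C(C)(C)C)C(C)(C)C)(<-[C-]#[O+])([C@H:3]([CH3:2])CN(C1NCCN=1)c1c(Br)cccc1Br)<-[C-:4]#[O+]`. At the start Rh1 bears tri-tert-butylphosphine and two carbon monoxide ligands. The change drawn is an insertion of an alkene into a rhodium-hydrogen bond that gives the branched alkyl. By the drawing, C2-H1 forms, and Rh1-H1 and Rh1-C2 break. The structures and energies were obtained with OrbMol v2 (a neural network potential). The alkene starts turned across the bond from Rh1 to H1 and must line up on the way. This is one step of the cycle, from a complex treated as already formed.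

The forecast was made blind: the forecaster had the kind of step, the drawing and a short note on the start, and no number. The forecaster reasoned that the alkene had to turn until C2 came roughly into a plane with Rh1 and H1, at the cost of some back-donation from the metal, which the strongly donating phosphine fed and the carbonyls competed for. The very large phosphine pressed C3 and its aminomethyl arm against the tert-butyl groups, and this branched route put the hindered carbon on the metal, which argued for a somewhat higher barrier than the linear route would have. Against that, the forecaster counted hydride migration to a terminal methylene carbon as intrinsically easy, and thought the crowding would partly ease as the alkene slipped. For the overall energy, a strong metal-hydrogen bond and the hold on the alkene were traded for a carbon-hydrogen bond and a weaker metal-alkyl bond, which suggested a change near thermoneutral and slightly downhill, with the product perhaps helped by a weak agostic contact or by the side arm. The saddle was pictured as early to central and tight, with H1 still near Rh1 and still far from C2.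

Now for the calculation. OrbMol v2 was fitted to ωB97M-V/def2-TZVPD; a small network trained at that level on similar steps corrected its electronic energies. One arrangement of the ligands was computed. Energies are gas-phase electronic energy, measured from the first minimum. The calculation found a 16.6 kcal/mol barrier. The path was followed from a single initial conformer. The guess of 13.0 kcal/mol for the barrier came out 3.6 kcal/mol too low. Zero-point energy is left out of the electronic energies, while a hydrogen moves in this step. Counted from the start, the final form is 3.4 kcal/mol lower. The profile also carries a return barrier of 20.0 kcal/mol. For end minus start the guess came to -2.0 kcal/mol, 1.4 kcal/mol too high.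

Turn next to the geometry, and begin with the travelling hydrogen. Rh1-H1 is 1.55 Å in the starting form and 1.61 Å at the top of the barrier. The guess for Rh1-H1 in the transition state, 1.62 Å, ended up 0.01 Å too long. At the top of the barrier C2-H1 is 1.57 Å, in the final form 1.09 Å. The guess for C2-H1 at the saddle point, 1.78 Å, came out 0.21 Å too long. The atoms Rh1, C3, C2 and H1 make up the ring at the heart of the saddle point. At the top of the barrier Rh1-C2 comes to 2.24 Å, and Rh1-C3 measures 2.11 Å at the top of the barrier. The angle C3-Rh1-H1 measures 75° at the top of the barrier, and the angle Rh1-H1-C2 measures 90° at the top of the barrier. The old alkene carbons tell their own story along the path. C3-C2 is 1.39 Å in the starting form, 1.43 Å at the top of the barrier and 1.53 Å in the final form. The carbonyl carbon C4 ends the list. Rh1-C4 stands at 1.95 Å at the top of the barrier, against 1.92 Å in the starting form and 1.86 Å in the final form.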